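Begin with what the drawings settle. The nitrile oxide `O=[N+]([O-])c1cccc([C:8]#[N+:3][O-:7])c1` carries a 3-nitrophenyl ring on its carbon C8, and the nitrile oxide `COc1ccc([C:8]#[N+:3][O-:7])cc1` carries a 4-methoxyphenyl ring on the same atom. C8 is joined to N3, and N3 to O7. The partner in both cases is `[CH:4]#[C:1]C(F)(F)F`, with the trifluoromethyl group on C1 and a hydrogen on C4. The two reactions as drawn are `O=[N+]([O-])c1cccc([C:8]#[N+:3][O-:7])c1.FC(F)(F)[C:1]#[CH:4]>>O=[N+]([O-])c1cccc(-[c:8]2[n:3][o:7][cH:4][c:1]2C(F)(F)F)c1` and `COc1ccc([C:8]#[N+:3][O-:7])cc1.FC(F)(F)[C:1]#[CH:4]>>COc1ccc(-[c:8]2[n:3][o:7][cH:4][c:1]2C(F)(F)F)cc1`. Two bonds form, C8-C1 and O7-C4, and a five-membered ring closes.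

What exactly differs? C8 gains a bond and bears the aryl ring, while the nitro and methoxy groups stand out on that ring, away from every reacting atom. What should so remote a change do to the barrier? The forecaster reasoned that the trifluoromethyl group would lower the empty orbital of the alkyne and leave the filled orbital of the dipole as the one that counts. It reasoned that a para methoxy group would push electron density toward C8 and raise that filled orbital. A meta nitro group should deplete the dipole and push the orbital down. The forecaster expected the 4-methoxyphenyl member to have the lower barrier. It reasoned that the remote position of the group would limit the gap.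

Energies are given in electronic energy at ωB97M-V/def2-TZVP//B3LYP-D3(BJ)/def2-SVP in the gas phase and a barrier is counted from the separated molecules, unless something else is named. The blind forecast that the 4-methoxyphenyl member would have the lower barrier holds: the barrier in electronic energy above the separated molecules at ωB97M-V/def2-TZVP//B3LYP-D3(BJ)/def2-SVP in the gas phase for the 3-nitrophenyl member, 11.3 kcal/mol, is higher than that for the 4-methoxyphenyl member, 10.2 kcal/mol. As for the size, the blind forecast of 1.5 kcal/mol for the gap by which the 4-methoxyphenyl member would lie below the other, both barriers taken in electronic energy above the separated molecules at ωB97M-V/def2-TZVP//B3LYP-D3(BJ)/def2-SVP in the gas phase, came out 0.4 kcal/mol too large, which counts as a hit. Put as one difference, the barrier in electronic energy above the separated molecules at ωB97M-V/def2-TZVP//B3LYP-D3(BJ)/def2-SVP in the gas phase of the 3-nitrophenyl member lies 1.1 kcal/mol above that of the 4-methoxyphenyl member.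

What has to be known next about each transition state? Two questions come up: how far the bonds have come, and where the charge sits. The charges are IAO charges and the bond orders are of Wiberg's kind, in the IAO basis, at B3LYP-D3(BJ)/def2-SVP. Do the two forming bonds keep pace within each member? At the transition state of the 3-nitrophenyl member, C8-C1 and O7-C4 are about equally far along, and O7-C4 and C8-C1 are about equally far along at the transition state of the 4-methoxyphenyl member. How far along the path do the two members stand? The transition state is early in both members.

Across the pair, do the new bonds and the carbons that carry them differ? The two members are about the same in the C8-C1 distance, the O7-C4 distance, the charge on C8, the charge on C1 and the charge on C4, all at the transition state. And O7, the atom bonding to C4? The charge on O7 at the transition state of the 3-nitrophenyl member, -0.27 e, is more positive than that at the transition state of the 4-methoxyphenyl member, -0.30 e.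

Where does the step end? The reaction energy in electronic energy between the separate, relaxed molecules of the two sides at ωB97M-V/def2-TZVP//B3LYP-D3(BJ)/def2-SVP in the gas phase for the 4-methoxyphenyl member, -88.4 kcal/mol, is higher than that for the 3-nitrophenyl member, -89.5 kcal/mol.

One check remains: what do the same structures give at the level used for the geometries? The barrier in electronic energy above the separated molecules at B3LYP-D3(BJ)/def2-SVP in the gas phase for the 4-methoxyphenyl member, 6.3 kcal/mol, and that for the 3-nitrophenyl member, 7.0 kcal/mol, are about the same.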